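What stands on and next to the reacting atoms, as drawn? The reaction as drawn is `O=c1o[cH:2][cH:5][cH:7][cH:1]1.COC(=O)[C:3](NC(C)=O)=[CH2:8]>>COC(=O)[C@@:3]1(NC(C)=O)[C@@H:1]2C(=O)O[C@@H:2]([CH:5]=[CH:7]2)[CH2:8]1`.

As drawn, from left to right, this step is a Diels-Alder reaction of a 2-pyrone with an alkene.

What is the first molecule? It is a six-membered ring of five carbons and one oxygen, with a carbonyl group in the ring. C1 stands next to the carbonyl carbon and bears one hydrogen. C2 stands next to the ring oxygen and also bears one hydrogen. C7 is bonded to C1, C5 is bonded to C2, and each of these two carbons bears one hydrogen. Written with localised bonds, the ring holds two carbon-carbon double bonds, C1-C7 and C5-C2, linked by the single bond C7-C5.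

What is the second molecule? It is an alkene with two different ends. C8 is a methylene end, with two hydrogens. C3 bears two groups: a methyl ester, joined through its carbonyl carbon, and an acetamido group, joined through its nitrogen.

Which bonds change? Two bonds form, both between the two molecules. C1-C3 forms, and it joins the carbon beside the ring carbonyl to the alkene carbon with the two groups. C2-C8 forms, and it joins the carbon beside the ring oxygen to the methylene end. C3-C8 drops to a single bond. C1-C7 and C5-C2 each drop to a single bond, and C7-C5 rises to a double bond.

What is new in the product? A six-membered carbon ring runs through C1, C3, C8, C2, C5 and C7, and the lactone unit of carbonyl carbon and ring oxygen bridges C1 and C2. C3 now bears the ester, the acetamido nitrogen, C1 and C8.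

Both barriers count from the separated molecules, at B3LYP-D3(BJ)/def2-SVP in the gas phase, with geometries and harmonic frequencies of that level; in this class two molecules meet at the saddle point.

Vibrations keep half a quantum each even at absolute zero: the zero-point energy; its change on the way to the saddle point goes into the barrier.

8.3 kcal/mol in electronic energy, 9.6 kcal/mol with zero-point energy: a correction of +1.3 kcal/mol.

In the 34 reactions counted for this class the median correction is +1.5 kcal/mol, four in five from +1.3 kcal/mol to +1.7 kcal/mol.

For a further reaction of the class: its electronic barrier plus 1.5 kcal/mol, margin 0.2 kcal/mol: enough in at least four of five counted reactions.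

8.3 kcal/mol plus 1.5 kcal/mol makes 9.8 kcal/mol; computed: 9.6 kcal/mol; the gap, 0.2 kcal/mol, lies inside the margin. B3LYP-D3(BJ)/def2-SVP puts this step's electronic barrier too low: on the same geometries ωB97M-V/def2-TZVP gives 17.1 kcal/mol.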